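Start with the groups at the reacting atoms, as you see them in `C[C@@:6]1(c2ccc(Br)cc2)[CH2:5][C:3](=O)[O:1]1>>C[C:6](c1ccc(Br)cc1)=[CH2:5].O=[C:3]=[O:1]`. As drawn, from left to right, this step is a loss of carbon dioxide from a beta-lactone ([2+2] cycloreversion to an alkene). What does the reactant hold? It has a four-membered ring, closed by C6, C5, C3 and O1. C6 is a quaternary carbon: it bears a methyl group and a phenyl ring with bromine at the para position, and its other two bonds run to O1 and C5. C5 is a methylene carbon, with two hydrogens and a bond to each of C6 and C3. C3 is the carbonyl carbon: it has a double bond to an oxygen outside the ring and a single bond to the ring oxygen, O1. O1 links C3 to C6. C6 carries four different groups, and the drawing marks its configuration. Which bonds change? Two ring bonds break, C5-C3 and C6-O1. These two share no atom, so the ring comes apart into two fragments: one holds C5 and C6, the other holds C3 and both oxygens. The C5-C6 bond rises to a double bond, and the O1-C3 bond rises to a double bond. What stands on the right? The alkene `[CH2:5]=[C:6](C)c1ccc(Br)cc1` has a new carbon-carbon double bond, with the methyl group and the aryl ring on C6, and C5 as a methylene end. C3 now bears two double-bonded oxygens, in `O=C=O`. On geometries from B3LYP-D3(BJ)/def2-SVP throughout: electronic energies in the gas phase, with barriers from the reactant at its lowest located minimum. 31.8 kcal/mol at B3LYP/def2-SVP, 30.7 kcal/mol at B3LYP-D3(BJ)/def2-SVP: this step's barrier moves by -1.1 kcal/mol between the two. That move has a median of -0.8 kcal/mol in its class (166 steps computed alike) and runs from -1.3 kcal/mol to -0.5 kcal/mol in eight of ten: this step lies inside that span. A next step of this class computed alike: its barrier at B3LYP/def2-SVP plus the class's median, give or take 0.5 kcal/mol, is what to expect at B3LYP-D3(BJ)/def2-SVP: it held in eight of ten or more of these steps. Tried on this step: 31.0 kcal/mol expected, 30.7 kcal/mol found at B3LYP-D3(BJ)/def2-SVP: off by 0.3 kcal/mol, inside the allowance.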